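Question: what is the barrier of the step `N#C[C:1]1=[C:2](C#N)[C@:10]2(c3ccc(Cl)cc3)[CH:6]=[CH:9][C@H:7]1[CH2:3][CH2:11]2>>N#C[c:1]1[c:2](C#N)[c:10](-c2ccc(Cl)cc2)[cH:6][cH:9][cH:7]1.[CH2:3]=[CH2:11]`, and what does that number depend on?

C1 and C2 each carry a cyano group. C10 carries the chlorophenyl group and is bonded to C2, C6 and C11. C7 carries one hydrogen and is bonded to C1, C9 and C3. C3 and C11 are methylene carbons joined to each other, and C6 and C9 are joined by a double bond. C10-C11 and C7-C3 break. C3-C11 rises to a double bond, so the two methylene carbons leave as ethylene, and the ring of C1, C2, C10, C6, C9 and C7 remains as the arene.

As drawn, from left to right, this step is a retro-Diels-Alder loss of an alkene from a bicyclooctadiene to an arene.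

The forecaster reasoned that the cyano groups on C1 and C2 should make the bicyclic framework more willing to release the bridge. The forecaster argued that the bridge carbons would offer no stabilization of their own and that this would keep the barrier in the usual thermal range. It thought the chlorophenyl group on C10 would add driving force through conjugation in the product. The forecaster expected formation of the arene and loss of the bicyclic cage to drive the reaction, and it expected a downhill reaction energy.

How high is the climb? Barriers are counted from the reactant at its lowest located minimum; unless something else is named they are given in electronic energy, in the gas phase, at ωB97M-V/def2-TZVP//B3LYP-D3(BJ)/def2-SVP. The calculation finds a barrier of 35.0 kcal/mol in electronic energy above the reactant at its lowest located minimum at ωB97M-V/def2-TZVP//B3LYP-D3(BJ)/def2-SVP in the gas phase. The blind forecast of 33.0 kcal/mol for the barrier in electronic energy above the reactant at its lowest located minimum at ωB97M-V/def2-TZVP//B3LYP-D3(BJ)/def2-SVP in the gas phase lies 2.0 kcal/mol under the calculated value and counts as a hit.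

Next comes the starting point of the count. The path has a starting point of its own, which yields a barrier of 35.0 kcal/mol in electronic energy above the minimum at the reactant end of the path at ωB97M-V/def2-TZVP//B3LYP-D3(BJ)/def2-SVP in the gas phase.

The same geometries can be carried to other levels. Keeping the structures of the saddle point and of the minima on both sides as B3LYP-D3(BJ)/def2-SVP gave them, the barrier in electronic energy above the reactant at its lowest located minimum in the gas phase is 28.2 kcal/mol at B3LYP-D3(BJ)/def2-SVP, 32.3 kcal/mol at M06-2X/6-311+G(d,p), 32.2 kcal/mol at PBE0-D3(BJ)/def2-TZVP, 35.6 kcal/mol at ωB97X-D/6-311+G(d,p) and 35.0 kcal/mol at ωB97M-V/def2-TZVP. Taken one at a time, the shifts start from the level that supplied the geometries. First, in electronic energy in the gas phase, the change from B3LYP-D3(BJ)/def2-SVP to M06-2X/6-311+G(d,p)//B3LYP-D3(BJ)/def2-SVP raises the barrier, counted from the reactant at its lowest located minimum, by 4.2 kcal/mol. Next, in electronic energy in the gas phase, the change from B3LYP-D3(BJ)/def2-SVP to PBE0-D3(BJ)/def2-TZVP//B3LYP-D3(BJ)/def2-SVP raises the barrier, counted from the reactant at its lowest located minimum, by 4.0 kcal/mol. Then, in electronic energy in the gas phase, the change from B3LYP-D3(BJ)/def2-SVP to ωB97X-D/6-311+G(d,p)//B3LYP-D3(BJ)/def2-SVP raises the barrier, counted from the reactant at its lowest located minimum, by 7.5 kcal/mol.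

The medium comes last, with two continuum models for each of two solvents. Going from the gas phase to a conductor-like polarizable continuum model of acetonitrile at B3LYP-D3(BJ)/def2-SVP, in electronic energy, moves the barrier, counted from the reactant at its lowest located minimum, by 0.9 kcal/mol, which counts as about the same. Going from the gas phase to the SMD (solvation model based on density) continuum model of acetonitrile at B3LYP-D3(BJ)/def2-SVP, in electronic energy, moves the barrier, counted from the reactant at its lowest located minimum, by 0.5 kcal/mol, which counts as about the same. Going from the gas phase to a conductor-like polarizable continuum model of toluene at B3LYP-D3(BJ)/def2-SVP, in electronic energy, moves the barrier, counted from the reactant at its lowest located minimum, by 0.5 kcal/mol, which counts as about the same. Going from the gas phase to the SMD (solvation model based on density) continuum model of toluene at B3LYP-D3(BJ)/def2-SVP, in electronic energy, moves the barrier, counted from the reactant at its lowest located minimum, by 0.1 kcal/mol, which counts as about the same.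

Where does the step lead? The path closes with a reaction energy in electronic energy between the minima at the two ends of the path at ωB97M-V/def2-TZVP//B3LYP-D3(BJ)/def2-SVP in the gas phase that comes to -0.4 kcal/mol. The level of the geometries has a reaction energy in electronic energy between the minima at the two ends of the path at B3LYP-D3(BJ)/def2-SVP in the gas phase that comes to -5.4 kcal/mol. The separate molecules show a reaction energy in electronic energy between the separate, relaxed molecules of the two sides at ωB97M-V/def2-TZVP//B3LYP-D3(BJ)/def2-SVP in the gas phase that comes to 3.2 kcal/mol. The blind forecast of -22.0 kcal/mol for the reaction energy in electronic energy between the separate, relaxed molecules of the two sides at ωB97M-V/def2-TZVP//B3LYP-D3(BJ)/def2-SVP in the gas phase lies 25.2 kcal/mol under the calculated value.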